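`FC(F)(F)c1cs[c:1]([N:6]=[N+:3]=[N-:2])[n:8]1>>FC(F)(F)c1cs[c:1]2[n:6][n:3][n:2][n:8]12`

`CC(C)(C)c1cs[c:1]([N:6]=[N+:3]=[N-:2])[n:8]1>>CC(C)(C)c1cs[c:1]2[n:6][n:3][n:2][n:8]12`

The pair shown is made of two reactions of a single class: each time, from left to right as drawn, an azide-tetrazole ring closure.

One group is exchanged between the two structures: the trifluoromethyl member carries a trifluoromethyl group on the ring carbon where the tert-butyl member carries a tert-butyl group. On the left-hand side of each reaction stands a five-membered ring made up of sulfur, C1, N8 and two further carbons, with an open chain of three nitrogens, N6, N3 and N2, attached to C1 through N6. N3 bears a formal positive charge and N2 a formal negative one. On the right-hand side stand two fused five-membered rings: the three chain nitrogens now belong to a new ring of C1, N6, N3, N2 and N8, which shares the C1-N8 bond with the sulfur-containing ring. The two formal charges are gone. For both reactions the drawing has one new bond, N8-N2, and no bond is broken. C1-N8 and N6-N3 each drop to a single bond, and C1-N6 rises to a double bond. The exchanged group stands, on both sides, on the ring carbon bonded to N8: next to an atom whose bonds change, and two bonds from C1.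

Lower means further towards the negative; at 1.0 kcal/mol or less apart, two reaction energies are too close to call; the reaction energies compared are electronic ones, for the gas phase; right-hand side less left-hand side, taken between the reactant and the product, each at its lowest located minimum: that is either member's reaction energy; the four numbers rest on the structures optimised at B3LYP-D3(BJ)/def2-SVP. Taken at B3LYP-D3(BJ)/def2-SVP, the reaction energy is 10.6 kcal/mol in the trifluoromethyl member's case and 4.1 kcal/mol in the tert-butyl member's: a difference of 6.5 kcal/mol, and the tert-butyl member lies lower. The reaction energies at B3LYP-D3(BJ)/def2-TZVP are 10.8 kcal/mol (the trifluoromethyl member) and 4.4 kcal/mol (the tert-butyl member); the two differ by 6.4 kcal/mol, with the tert-butyl member the lower. Subtracting the trifluoromethyl member's reaction energy from the tert-butyl member's gives the energy of a formal exchange: the tert-butyl member's reaction forwards, the trifluoromethyl member's backwards. Between B3LYP-D3(BJ)/def2-SVP and B3LYP-D3(BJ)/def2-TZVP the shifts in reaction energy are +0.2 kcal/mol for the trifluoromethyl member, +0.3 kcal/mol for the tert-butyl member; with its sign, the difference is -6.5 kcal/mol before and -6.4 kcal/mol after the change, 0.1 kcal/mol apart. For 447 counted pairs from 391 reactions of the class, the median shift of a reaction energy is 0.1 kcal/mol in size, the median change of a difference 0.1 kcal/mol; eight in ten differences change by 0.3 kcal/mol or less; 162 pairs can be ranked at B3LYP-D3(BJ)/def2-SVP, and at B3LYP-D3(BJ)/def2-TZVP the ranking is unchanged in 153, reversed in none and lost, as too close, in 9; the pairs counted for the class include this pair. On a further pair from this class, no correction is applied: the difference at B3LYP-D3(BJ)/def2-SVP is taken over at B3LYP-D3(BJ)/def2-TZVP, and eight times out of ten that misses by 0.3 kcal/mol or less; the ranking is kept in 153 of 162 ranked pairs; here the difference is no steadier than a single reaction energy, whose median shift is 0.1 kcal/mol against 0.1 kcal/mol; agreement between the two settings is counted; the accuracy of either level is a separate matter. This pair's own difference changes by 0.1 kcal/mol between the two settings, within the rule's 0.3 kcal/mol; at B3LYP-D3(BJ)/def2-SVP as at B3LYP-D3(BJ)/def2-TZVP, the lower reaction energy belongs to the tert-butyl member.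

How often such an estimate holds was counted on some computed cases of the class; for further cases it may hold less often.

The reaction energies are better taken from ωB97M-V/def2-TZVP, which on the same geometries gives +4.3 kcal/mol for the trifluoromethyl member and -2.2 kcal/mol for the tert-butyl member. Whether the step for the tert-butyl member is uphill or downhill therefore depends on the level.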